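Hydrogen member: `[CH:7]#[N+:9][S-:5].c1coc([CH:8]=[O:6])n1>>c1coc([C@@H:8]2[S:5][N:9]=[CH:7][O:6]2)n1`

Methyl member: `C[C:7]#[N+:9][S-:5].c1coc([CH:8]=[O:6])n1>>C[C:7]1=[N:9][S:5][C@H:8](c2ncco2)[O:6]1`

Taken from left to right as drawn, each of the two reactions is a 1,3-dipolar cycloaddition of a nitrile sulfide to a carbonyl group.

One swap between the two: the hydrogen on C7 in the hydrogen member is a methyl group in the methyl member. Left-hand side, in both members: the nitrile sulfide, a chain of S5, N9 and C7 with a triple bond between N9 and C7, a positive formal charge on N9 and a negative one on S5; next to it the aldehyde, whose carbon C8 has a double bond to O6 and is attached to a five-membered ring holding one oxygen and one nitrogen. Right-hand side: one molecule, with a new five-membered ring made of C7, N9, S5, C8 and O6. New on this side are C7-O6 and S5-C8, both single bonds as drawn. Nothing is cut outright, but C7-N9 drops to a double bond, O6-C8 drops to a single bond, and the two formal charges are gone. Note for later: the changed group sits directly on C7 on each side, an atom whose bonds change. On the left that is the triple-bonded end of the chain; on the right it is the ring carbon between O6 and N9.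

The same structures, those optimised at B3LYP-D3(BJ)/def2-SVP, are used at both levels; what is compared throughout is the electronic reaction energy in the gas phase; a reaction energy is, for both members, the difference between the separate, relaxed molecules of the two sides, left-hand side subtracted from right-hand side; two reaction energies within 1.0 kcal/mol of each other are too close to call; otherwise the more negative one is named as the lower.

For the reaction energy at M06-2X/def2-TZVP the calculation returns -38.5 kcal/mol for the hydrogen member and -36.5 kcal/mol for the methyl member; the two differ by 2.0 kcal/mol, with the hydrogen member the lower.

Taken at ωB97M-V/def2-TZVP, the reaction energy is -41.9 kcal/mol in the hydrogen member's case and -40.8 kcal/mol in the methyl member's: a difference of 1.1 kcal/mol, and the hydrogen member lies lower.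

The difference, the methyl member's reaction energy less the hydrogen member's, is what a formal exchange would cost or give: the methyl member's reaction forwards together with the hydrogen member's backwards.

Between M06-2X/def2-TZVP and ωB97M-V/def2-TZVP the shifts in reaction energy are -3.4 kcal/mol for the hydrogen member, -4.3 kcal/mol for the methyl member; the difference between the two changes by 0.9 kcal/mol, from +2.0 kcal/mol to +1.1 kcal/mol.

For this class the count runs over 38 pairs, which draw on 36 reactions: one reaction energy shifts by 4.0 kcal/mol and a pair's difference by 0.7 kcal/mol (median sizes); in eight pairs out of ten the difference changes by 1.0 kcal/mol at most; a lower member is named at M06-2X/def2-TZVP in 34 pairs; at ωB97M-V/def2-TZVP that member stays lower in 30, gives way in none, and the call is too close in 4; this pair is one of the pairs counted for the class.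

For one more pair from the class, the difference at M06-2X/def2-TZVP is kept as the estimate at ωB97M-V/def2-TZVP, with 1.0 kcal/mol either way covering eight cases out of ten; in 30 of the 34 ranked pairs the lower member stays the same; a difference changes by 0.7 kcal/mol in the median, a reaction energy on its own shifts by 4.0 kcal/mol: at least twice as much; the accuracy of either level is not what these counts test.

In this pair the difference changes by 0.9 kcal/mol, within the rule's 1.0 kcal/mol; and the hydrogen member keeps the lower reaction energy from M06-2X/def2-TZVP to ωB97M-V/def2-TZVP.

How often such an estimate holds was counted on some computed cases of the class; for further cases it may hold less often.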